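Student: Which bonds have to be made and broken in `N[CH:2]1[CH2:9][O:3][CH:7]1O>>O[CH:7]=[O:3].N[CH:2]=[CH2:9]`, starting with C7-C2 and C9-O3, and how far does the barrier of this step depend on the way it is computed?

Tutor: A carbon-carbon bond breaks, a carbon-oxygen bond breaks, a carbon-carbon single bond becomes a double bond and a carbon-oxygen single bond becomes a double bond: this pattern the step shares with the other members of its class, steps that start from one molecule, all from two public data sets, all recomputed alike. The class takes in which changing bonds share an atom and leaves out all else in a structure; in size the members go up to 9 non-hydrogen atoms. Start with C7-C2 and C9-O3, the two bonds that break. Both belong to the ring of the reactant, `N[CH:2]1[CH2:9][O:3][CH:7]1O`, an oxetane whose four ring atoms run C2, C9, O3, C7 and back to C2. These two bonds lie opposite each other in that ring and share no atom. C2 carries an amino group and one hydrogen, and C9 is a methylene carbon. C7 carries a hydroxyl group and one hydrogen, and with O3 as its other oxygen it is a hemiacetal carbon. No new bond joins atoms that were apart in the reactant. At the saddle point the reacting atoms form a ring of four atoms. The products are two open-chain molecules. C7-O3 rises to a double bond: with the hydroxyl group and one hydrogen on C7, this is formic acid, `O=CO`. C2-C9 rises to a double bond: with the amino group and one hydrogen on C2, this is vinylamine, `C=CN`.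

Both barriers are electronic energies in the gas phase, counted from the minimum at the reactant end of the path, on geometries from B3LYP-D3(BJ)/def2-SVP. From M06-2X/def2-TZVP to ωB97M-V/def2-TZVP this step's barrier goes from 55.2 kcal/mol to 53.8 kcal/mol: by -1.4 kcal/mol. The 99 steps of its class computed alike show -0.9 kcal/mol in the median for that change, eight of ten between -1.5 kcal/mol and +0.7 kcal/mol: this step lies inside that span. The class's median move, -0.9 kcal/mol, is smaller than the allowance, so it is the allowance that counts; for a next step computed alike expect the barrier at ωB97M-V/def2-TZVP within 1.6 kcal/mol of its barrier at M06-2X/def2-TZVP plus the class's median: the sum lay that near in eight of ten or more of the steps counted. This step itself: 55.2 kcal/mol at M06-2X/def2-TZVP against 53.8 kcal/mol at ωB97M-V/def2-TZVP, 1.4 kcal/mol apart; with the median added 54.3 kcal/mol, 0.5 kcal/mol apart: within the allowance. This step is one of the 99 steps counted.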